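Look at the two ends of this chain: you see a ketene at one end and an acetyl group on the nitrogen at the other: `C[C:1](=O)[NH:8]C[C:4](C)=[C:6]=O>>C[C:1](=O)[C@@:4]1(C)C[NH:8][C:6]1=O`. This step is classed by the bonds that change in it: a carbon-carbon bond forms, a carbon-nitrogen bond forms, a carbon-nitrogen bond breaks and a carbon-carbon double bond becomes a single bond; the other members are steps that start from one molecule, taken from two public data sets and computed anew, that share this pattern. Of a structure only the changing bonds, and which of them have an atom in common, decide on membership; 10 non-hydrogen atoms is the largest member's size. What sits on the reacting atoms? C1 is the carbonyl carbon of the acetyl group: it carries a methyl group and its oxygen, and it is bonded to N8. N8 is the amide nitrogen, and you find on it C1, one hydrogen and a methylene group. That methylene group links N8 to C4, which carries a methyl group and is doubly bonded to C6. C6 closes the chain, doubly bonded to both C4 and its oxygen. Which bonds change? N8-C1 breaks, and the acetyl group parts from the nitrogen. C1-C4 forms, and that acetyl group now stands on C4. N8-C6 forms, and C4-C6 drops to a single bond. What is new in the product? You now have a four-membered lactam ring of C4, the methylene carbon, N8 and C6, with C6 as its amide carbonyl carbon and C4 as a quaternary stereocentre bearing the acetyl group. On geometries from B3LYP-D3(BJ)/def2-SVP throughout: electronic energies in the gas phase, with barriers from the minimum at the reactant end of the path. The barrier of this step: 60.3 kcal/mol at B3LYP/def2-SVP; 58.3 kcal/mol at B3LYP-D3(BJ)/def2-SVP; the move, -2.0 kcal/mol. Of its class 182 steps are computed alike: for them that move has a median of -0.7 kcal/mol, and eight of ten lie between -1.8 kcal/mol and +0.2 kcal/mol: this step lies under the lower end of that span. A median move of -0.7 kcal/mol is less than the scatter around it: the allowance counts for more than the median; for a next step of this class computed alike, add the class's median to its barrier at B3LYP/def2-SVP and allow 1.1 kcal/mol either way for the barrier at B3LYP-D3(BJ)/def2-SVP: in the class itself that held for eight of ten or more of the steps. If nothing is added, this step's barrier at B3LYP/def2-SVP is 2.0 kcal/mol off the one at B3LYP-D3(BJ)/def2-SVP; the sum with the median, 59.6 kcal/mol, is 1.3 kcal/mol off, outside the allowance. This step is one of the 182 steps counted.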